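`CC[C:6](=[O:5])/[C:7](C(F)(F)F)=[C:8](/C)[O:9][SiH:3](C)C`

The question is how high the barrier is for the silicon group to pass from O9 to O5 in `CC[C:6](=[O:5])/[C:7](=[C:8](/C)[O:9][SiH:3](C)C)C(F)(F)F`, and which number that word stands for.

As drawn, Si3 carries a hydrogen and two methyl groups and is bonded to O9. O9 sits on C8, which also bears a methyl group and is double-bonded to C7. C7 bears the trifluoromethyl group and is joined to the carbonyl carbon C6, which holds O5 and an ethyl group. The product is `CC/[C:6]([O:5][SiH:3](C)C)=[C:7](/[C:8](C)=[O:9])C(F)(F)F`, with the silicon group on O5. So the O5-Si3 bond forms and the O9-Si3 bond breaks, C6-C7 rises to a double bond, C7-C8 drops to a single bond, O5-C6 drops to a single bond, and C8-O9 rises to a double bond.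

How high is the saddle point between these two structures? Does that height change when the bare electronic energy gives way to other kinds of energy, and in which direction?

What follows is electronic energy at ωB97M-V/def2-TZVP on geometries from B3LYP-D3(BJ)/def2-SVP in the gas phase wherever nothing else is named, with each barrier counted from the reactant at its lowest located minimum. The transfer from O9 to O5 has a 5.3 kcal/mol barrier in electronic energy above the reactant at its lowest located minimum at ωB97M-V/def2-TZVP//B3LYP-D3(BJ)/def2-SVP in the gas phase.

Zero-point energy comes in next. Going from electronic energy to electronic energy with zero-point energy at B3LYP-D3(BJ)/def2-SVP in the gas phase moves the barrier, counted from the reactant at its lowest located minimum, by 0.1 kcal/mol, which counts as about the same. With that term the step has a 5.3 kcal/mol barrier in electronic energy with zero-point energy above the reactant at its lowest located minimum at ωB97M-V/def2-TZVP//B3LYP-D3(BJ)/def2-SVP in the gas phase.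

Enthalpy is the following kind. Going from electronic energy to enthalpy at B3LYP-D3(BJ)/def2-SVP in the gas phase moves the barrier, counted from the reactant at its lowest located minimum, by 0.7 kcal/mol, which counts as about the same. The step then has a 4.6 kcal/mol barrier in enthalpy above the reactant at its lowest located minimum at ωB97M-V/def2-TZVP//B3LYP-D3(BJ)/def2-SVP in the gas phase.

One further kind of energy remains. Going from electronic energy to free energy (harmonic, 1 atm) at B3LYP-D3(BJ)/def2-SVP in the gas phase raises the barrier, counted from the reactant at its lowest located minimum, by 1.1 kcal/mol. The step then has a 6.4 kcal/mol barrier in free energy (harmonic, 1 atm) above the reactant at its lowest located minimum at ωB97M-V/def2-TZVP//B3LYP-D3(BJ)/def2-SVP in the gas phase. The free energy of activation is the difference in free energy between the saddle point and the reactant minimum, at a stated temperature and standard state, and it is the quantity that enters the rate constant of transition state theory.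

The treatment of the low modes is the next choice. In the calculation the step then has a 6.0 kcal/mol barrier in free energy (low modes after Grimme, 1 atm) above the reactant at its lowest located minimum at ωB97M-V/def2-TZVP//B3LYP-D3(BJ)/def2-SVP in the gas phase. Going from electronic energy to free energy (low modes after Grimme, 1 atm) at B3LYP-D3(BJ)/def2-SVP in the gas phase moves the barrier, counted from the reactant at its lowest located minimum, by 0.7 kcal/mol, which counts as about the same.

Last comes the standard state. With harmonic modes the step has a 6.4 kcal/mol barrier in free energy (harmonic, 1 M) above the reactant at its lowest located minimum at ωB97M-V/def2-TZVP//B3LYP-D3(BJ)/def2-SVP in the gas phase. With the low modes after Grimme it has a 6.0 kcal/mol barrier in free energy (low modes after Grimme, 1 M) above the reactant at its lowest located minimum at ωB97M-V/def2-TZVP//B3LYP-D3(BJ)/def2-SVP in the gas phase.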